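`CC(C)/[CH:5]=[S+:9]/[O-:2].C[C:1](C1CC1)=[CH2:4]`

Both reactions start from the same partner, `CC(C)/[CH:5]=[S+:9]/[O-:2]`, in which C5 carries an isopropyl group and a hydrogen and is joined to S9, and S9 holds O2, with a formal positive charge on sulfur and a formal negative charge on oxygen. The alkene partner has a methylene end, C4, double-bonded to C1, and C1 carries a methyl group and one further group. That further group is the single change: cyclopropyl in `[CH2:4]=[C:1](C)C1CC1`, oxazol-2-yl in `[CH2:4]=[C:1](C)c1ncco1`. It stands directly on C1, an atom that gains a bond. Two bonds form, C5-C1 and O2-C4, and a ring of five atoms closes, made up of C5, S9, O2, C4 and C1.

The forecaster reasoned that the carbon end of the first partner would be the nucleophilic terminus. It expected the addition to go more easily with an electron-poor alkene. The forecaster pictured the cyclopropyl group as a mild donor that would give only weak support to charge on C1. The forecaster expected the oxazol-2-yl group to withdraw electron density from the alkene and to delocalize charge building at C1. The forecaster concluded that the oxazol-2-yl alkene would have the lower barrier, and it guessed a definite size for the gap.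

Unless something else is named, an energy here is an electronic energy at ωB97M-V/def2-TZVP on geometries from B3LYP-D3(BJ)/def2-SVP in the gas phase, and a barrier is counted from the separated molecules. Concerning the direction of the effect, the blind forecast that the oxazol-2-yl member would have the lower barrier holds: the barrier in electronic energy above the separated molecules at ωB97M-V/def2-TZVP//B3LYP-D3(BJ)/def2-SVP in the gas phase for the oxazol-2-yl member, 18.4 kcal/mol, is lower than that for the cyclopropyl member, 23.3 kcal/mol. The blind forecast of 2.0 kcal/mol for the gap by which the oxazol-2-yl member would lie below the other, both barriers taken in electronic energy above the separated molecules at ωB97M-V/def2-TZVP//B3LYP-D3(BJ)/def2-SVP in the gas phase, came out 2.9 kcal/mol too small. In the calculation, the barrier in electronic energy above the separated molecules at ωB97M-V/def2-TZVP//B3LYP-D3(BJ)/def2-SVP in the gas phase of the oxazol-2-yl member lies 4.9 kcal/mol below that of the cyclopropyl member.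

The two transition states come next. By bond order is meant the Wiberg bond order in the IAO basis, by charge the IAO charge, at B3LYP-D3(BJ)/def2-SVP. The varied group stands on C1. The bond to ask about next is C5-C1, the one that ends on that atom. In the optimised structures, C5-C1 at the transition state of the oxazol-2-yl member, 2.38 Å, is longer than that bond at the transition state of the cyclopropyl member, 2.26 Å. The other new bond joins O2 to C4, the alkene carbon that carries no substituent. At that bond, O2-C4 at the transition state of the cyclopropyl member, 2.07 Å, is longer than that bond at the transition state of the oxazol-2-yl member, 1.93 Å. How the two bonds stand relative to each other in the cyclopropyl member is a separate question. At the transition state of the cyclopropyl member, O2-C4 and C5-C1 are about equally far along. Along the reaction path, the transition state is early in both members.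

The charges on the four atoms that take up new bonds can be read in the same way, beginning with C1, the carrier of the varied group. At that atom, the charge on C1 at the transition state of the cyclopropyl member, -0.01 e, is more positive than that at the transition state of the oxazol-2-yl member, -0.06 e. At its partner in the new carbon-carbon bond, the charge on C5 at the transition state of the cyclopropyl member, -0.28 e, and that at the transition state of the oxazol-2-yl member, -0.26 e, are about the same. At the ends of the new carbon-oxygen bond, the charge on C4 at the transition state of the oxazol-2-yl member, -0.15 e, is more positive than that at the transition state of the cyclopropyl member, -0.19 e, and the charge on O2 at the transition state of the cyclopropyl member, -0.69 e, is more negative than that at the transition state of the oxazol-2-yl member, -0.65 e. For the product side, the reaction energy in electronic energy between the separate, relaxed molecules of the two sides at ωB97M-V/def2-TZVP//B3LYP-D3(BJ)/def2-SVP in the gas phase for the cyclopropyl member, -31.7 kcal/mol, and that for the oxazol-2-yl member, -30.8 kcal/mol, are about the same.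

Which of the distances at the transition state goes with the barrier in this pair?

In this pair the lower barrier in electronic energy above the separated molecules at ωB97M-V/def2-TZVP//B3LYP-D3(BJ)/def2-SVP in the gas phase goes with the shorter O2-C4 distance at the transition state.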